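The question is what barrier this step has in two kinds of calculation, where it stands among its class, and what allowance belongs to a next step of that class. In `C=[CH:7][N+:5](=C)[C:2](=C)[NH-:9]>>C=[CH:7][NH:9][C:2](=C)[N:5]=C`, the reacting atoms carry these groups as drawn: N5 bears a doubly bonded methylene group and a vinyl group attached through C7, and C2 bears a doubly bonded methylene group. What is called its class here: steps of two public data sets, computed anew, whose bonds form, break and change in order between the same elements and in the same pattern as this one's.

The reactant is a small open-chain molecule with two formal charges. N5 is a positively charged nitrogen with three neighbours: C7, C2 and the methylene carbon. N9 is a negatively charged nitrogen with one hydrogen and a single neighbour, C2. Both nitrogens stand on the same carbon, and C2 has them and its methylene carbon as its three neighbours. The formal charges cancel, and the molecule is neutral overall. C7 is the inner carbon of the vinyl group: it has one hydrogen, a double bond to the terminal methylene carbon and a single bond to N5. No ring is drawn on either side. In this step the vinyl group changes nitrogen: the bond C7-N5 breaks and the new bond N9-C7 forms. C7 keeps its double bond as drawn. N5 and N9 are separated by C2, and the three atoms N5, C2 and N9 form the chain across which the group is transferred. The product `C=[CH:7][NH:9][C:2](=C)[N:5]=C` carries no formal charges: N9 now bears the vinyl group and its hydrogen, and N5 has two neighbours, C2 and its doubly bonded methylene carbon.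

Gas phase, electronic energies, barriers from the minimum at the reactant end of the path; the geometries come from B3LYP-D3(BJ)/def2-SVP. -1.1 kcal/mol: by so much this step's barrier moves from M06-2X/def2-TZVP, 24.5 kcal/mol, to ωB97M-V/def2-TZVP, 23.4 kcal/mol. Its class, 59 steps computed alike, has a median of -0.1 kcal/mol for that change, with eight of ten from -1.8 kcal/mol to +0.6 kcal/mol: this step lies inside that span. Between M06-2X/def2-TZVP and ωB97M-V/def2-TZVP the class's median move is small, -0.1 kcal/mol: on a next step of this class computed alike it is the allowance that counts: 1.7 kcal/mol around the barrier at M06-2X/def2-TZVP with the median added, as in eight of ten or more of these steps. For this step too the sum came within the allowance: 24.4 kcal/mol, 1.0 kcal/mol from its barrier at ωB97M-V/def2-TZVP; without the median added the miss is 1.1 kcal/mol; this step is itself among the 59 steps counted.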